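Let us begin with what is drawn on the board: `[OH:3][C@@H]1[C@@](C)(O)[C@H](O)C[C@@H](C1=O)C(CCC=C(C)C)=C.CN(C)c1cc[n+:9](cc1)[C:7](C)=O.O=C([O-:6])C>>C[C:7]([O:3][C@@H]1[C@@](O)([C@H](O)C[C@H](C(=C)CCC=C(C)C)C1=O)C)=O.[OH:6]C(=O)C.c1c[n:9]ccc1N(C)C`. On the left we have the substrate, a six-membered ring that carries a ketone, two secondary hydroxyl groups, one tertiary hydroxyl group, a methyl group and an unsaturated side chain. The hydroxyl group we care about is O3-H3, on the ring carbon next to the ketone. Beside the substrate we draw the acetyl dimethylaminopyridinium, with the acetyl carbon C7 bonded to the ring nitrogen N9 and a positive formal charge on the ring. The third partner is the acetate, with its negative charge on O6. On the right, O3 bears the acetyl group, the former H3 sits on O6 in acetic acid, and N9 belongs to a neutral pyridine ring. Reading across the arrow, O3-C7 forms and H3-O6 forms, while C7-N9 breaks and O3-H3 breaks.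

As drawn, the step is an acyl transfer from an acyl pyridinium ion to an alcohol, with a carboxylate taking the proton.

Before we compute anything, let us hear the forecast. The forecaster was given the drawings, the bonds that change, the method and what was asked, but no number. The forecaster reasoned that in the gas phase the loss of the proton should be very favourable once O3 starts to bond to C7, because charge would be neutralised. The forecaster judged that a tetrahedral arrangement at C7 should have little or no lifetime, with an oxyanion-like oxygen beside an excellent cationic leaving group. It expected one asynchronous saddle point with a nearly tetrahedral C7. The forecaster reasoned that C7-N9 should be long and weak in the reactant because the dimethylamino group would push electron density into the ring, but that reason is mistaken: such donation shortens and strengthens the bond. On the forecaster's premise, the bond to the pyridine nitrogen should then be stretched at the transition state but not gone. The oxygen-carbon bond should be nearly formed there. The forecaster assumed that the reactant would be a strongly stabilised ion pair, and it reasoned that some of that attraction would have to be reorganised. The forecaster concluded that the charge-neutralising drive should hold the barrier down.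

Now we turn to the calculation. The source of coordinates and energies is OrbMol v2, a neural network potential. The potential was fitted to ωB97M-V with def2-TZVPD. Each electronic energy holds a correction from a small network trained on like steps at the potential's target DFT level. Numbers mean gas-phase electronic energy, measured from the minimum at the start of the path; in that minimum the molecules lie together as one complex.

Across the whole step we have a -17.2 kcal/mol reaction energy, from one end of the path to the other, with the products together as one complex. How high is the climb? It comes out as a barrier of 6.2 kcal/mol. The blind forecast of 10.0 kcal/mol for the barrier lies 3.8 kcal/mol over the calculated value. The barrier starts from a single arrangement and conformer of the partners, and a lower one may exist.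

Let us look at the saddle point itself, and take the proton H3 to begin with. The reactant has O3-H3 at 0.99 Å at the path's start, and the saddle point has an O3-H3 separation of 1.21 Å in the transition structure. On the acetate side, the saddle point shows H3-O6 measuring 1.21 Å at the saddle point, and the product shows H3-O6 at 0.98 Å at the path's end. We also want bond orders on the board: bond orders are Wiberg values, taken from GFN2-xTB. For the proton, the saddle point carries O3-H3 with a bond order of 0.40 at the transition state and H3-O6 with a bond order of 0.42. Then we write down the two bonds at C7, where the saddle point carries O3-C7 with a bond order of 0.32 and C7-N9 with a bond order of 0.83.

Now for the distances at C7. The ester in the product has an O3-C7 distance of 1.36 Å in the path's last minimum. The computed saddle point has O3-C7 of length 1.97 Å. The guess of 1.70 Å for O3-C7 is 0.27 Å shorter than the calculated value. On the pyridine side, the reactant has C7-N9 of length 1.46 Å at the reactant end of the path. The saddle point has C7-N9 measuring 1.53 Å. The guess of 1.80 Å for C7-N9 is 0.27 Å longer than the calculated value. Zero-point energy is left out of the electronic energies, and a hydrogen moves in this step. Not drawn is a hydrogen bond at all three points, from a hydroxyl hydrogen that stays on its atom to an oxygen (two bonds from O6). The drawing leaves out a hydrogen bond from the former H3 to a hydroxyl oxygen (four bonds from O3), present at the end. At the end of this path the pyridine has left the carbon; a shallow tetrahedral adduct on the way is not ruled out at the reference level.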